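A: What does "the barrier" mean when one saddle point carries several numbers?

B: Start with what is drawn: `C1CC1[N+:7](=[CH2:8])[O-:5].CC/[CH:4]=[N:6]/C>>CC[C@H:4]1[CH2:8][N:7](C2CC2)[O:5][N:6]1C`. On the left, N7 carries a cyclopropyl group, a negatively charged O5 and a double bond to C8, a methylene end. In the second reactant, C4 carries an ethyl group and a double bond to N6, and N6 carries a methyl group. Two bonds must form, C8-C4 and O5-N6, and these close a new ring. C8-N7 drops to a single bond, and C4-N6 drops to a single bond.

As drawn, from left to right, this step is a 1,3-dipolar cycloaddition of a nitrone to an imine. This way round is one of two ways in which these two partners could add; calculation alone does not settle which way such partners take in an experiment.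

At the transition state the reacting atoms form a ring of five atoms, in the exo arrangement. So this is one saddle point, and your question splits into several. How high is it? From which starting point is it counted? What happens to the number when the level of theory changes, and when the medium changes?

Let us fix a convention: the level is ωB97M-V/def2-TZVP//B3LYP-D3(BJ)/def2-SVP in the gas phase, the energies are given in electronic energy and a barrier is counted from the separated molecules, unless something else is named. For this step the calculation gives a barrier that comes to 29.6 kcal/mol above the separated molecules, in electronic energy at ωB97M-V/def2-TZVP//B3LYP-D3(BJ)/def2-SVP in the gas phase.

That starting point is one of two, because the partners also form a complex at the reactant end of the path. Take that minimum as the zero, and the same saddle point carries a barrier that comes to 31.5 kcal/mol above the complex of the two partners, in electronic energy at ωB97M-V/def2-TZVP//B3LYP-D3(BJ)/def2-SVP in the gas phase. The gap between the two zeros can be read on the level used for the geometries. Counted from the complex of the two partners the barrier in electronic energy at B3LYP-D3(BJ)/def2-SVP in the gas phase is 3.3 kcal/mol higher than counted from the separated molecules. Keep basis-set superposition in mind: with a double-zeta basis, partners that sit close use each other's basis functions, so the complex and the saddle point both come out a few kcal/mol too low relative to the separated molecules.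

Now keep the zero at the separated molecules, keep the structures fixed, and change only the method of calculating the energy. Level after level on the same structures (the saddle point and the minima on both sides, from B3LYP-D3(BJ)/def2-SVP), the barrier in electronic energy above the separated molecules in the gas phase reads 24.1 kcal/mol at B3LYP-D3(BJ)/def2-SVP, 30.4 kcal/mol at B3LYP/6-31G(d), 28.3 kcal/mol at B3LYP-D3(BJ)/def2-TZVP, 29.6 kcal/mol at M06-2X/6-311+G(d,p) and 29.6 kcal/mol at ωB97M-V/def2-TZVP.

Each entry can be read against the one that supplied the geometries. Take the entry without dispersion correction: with B3LYP-D3(BJ)/def2-SVP as the reference, B3LYP/6-31G(d)//B3LYP-D3(BJ)/def2-SVP gives a barrier, counted from the separated molecules, that is 6.3 kcal/mol higher, in electronic energy in the gas phase. Next comes the same functional as the reference in a new basis set: with B3LYP-D3(BJ)/def2-SVP as the reference, B3LYP-D3(BJ)/def2-TZVP//B3LYP-D3(BJ)/def2-SVP gives a barrier, counted from the separated molecules, that is 4.2 kcal/mol higher, in electronic energy in the gas phase. The third comparison is with another functional: with B3LYP-D3(BJ)/def2-SVP as the reference, M06-2X/6-311+G(d,p)//B3LYP-D3(BJ)/def2-SVP gives a barrier, counted from the separated molecules, that is 5.5 kcal/mol higher, in electronic energy in the gas phase.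

The medium comes last, with two solvents and two continuum treatments of each. For the first solvent, going from the gas phase to a conductor-like polarizable continuum model of acetonitrile at B3LYP-D3(BJ)/def2-SVP, in electronic energy, moves the barrier, counted from the separated molecules, by 0.3 kcal/mol: the two values count as about the same. The second treatment of that solvent gives its own value: going from the gas phase to the SMD (solvation model based on density) continuum model of acetonitrile at B3LYP-D3(BJ)/def2-SVP, in electronic energy, moves the barrier, counted from the separated molecules, by 0.9 kcal/mol: the two values count as about the same. For the other solvent, going from the gas phase to a conductor-like polarizable continuum model of toluene at B3LYP-D3(BJ)/def2-SVP, in electronic energy, moves the barrier, counted from the separated molecules, by 0.1 kcal/mol: the two values count as about the same. Its second treatment completes the set: going from the gas phase to the SMD (solvation model based on density) continuum model of toluene at B3LYP-D3(BJ)/def2-SVP, in electronic energy, moves the barrier, counted from the separated molecules, by 0.3 kcal/mol: the two values count as about the same.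

And where does the step lead? The path ends with a reaction energy of 5.3 kcal/mol between the minima at the two ends of the path, in electronic energy at ωB97M-V/def2-TZVP//B3LYP-D3(BJ)/def2-SVP in the gas phase. The same path shows a reaction energy of 10.9 kcal/mol between the minima at the two ends of the path, in electronic energy at B3LYP-D3(BJ)/def2-SVP in the gas phase.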